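Question: how high is the barrier of the step `c1ccc([C:5]2=[N:9][C@H:6](c3ccoc3)[CH2:8]2)cc1>>c1ccc([C:5](/[N:9]=[CH:6]/c2ccoc2)=[CH2:8])cc1`, and what does the word barrier stand for in a calculation?

C5 carries a phenyl group, is joined to N9 by a double bond and is joined by a single bond to the methylene carbon C8. C6 carries a furan ring and one hydrogen, and it is bonded to both N9 and C8. These atoms, C5, N9, C6 and C8, make up the ring of the reactant. Comparing the two sides, C8-C6 breaks, C8-C5 rises to a double bond, N9-C6 rises to a double bond, and C5-N9 drops to a single bond. As drawn, from left to right, this step is a four-electron ring opening of a 1-azetine.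

How high does the saddle point between the two ends lie? Does its height depend on the kind of energy that is quoted? What happens to it on the same geometries at other levels?

The level is ωB97M-V/def2-TZVP//B3LYP-D3(BJ)/def2-SVP in the gas phase and the energies are given in electronic energy, unless something else is named; a barrier is counted from the reactant at its lowest located minimum. The calculation places the saddle point at a barrier of 31.3 kcal/mol in electronic energy above the reactant at its lowest located minimum at ωB97M-V/def2-TZVP//B3LYP-D3(BJ)/def2-SVP in the gas phase.

Zero-point energy is the energy of vibration that every molecule retains even at absolute zero. Counting that term, the step has a barrier of 29.6 kcal/mol in electronic energy with zero-point energy above the reactant at its lowest located minimum at ωB97M-V/def2-TZVP//B3LYP-D3(BJ)/def2-SVP in the gas phase. Enthalpy comes next, with a barrier of 29.6 kcal/mol in enthalpy above the reactant at its lowest located minimum at ωB97M-V/def2-TZVP//B3LYP-D3(BJ)/def2-SVP in the gas phase. Free energy follows, with a barrier of 30.0 kcal/mol in free energy (harmonic, 1 atm) above the reactant at its lowest located minimum at ωB97M-V/def2-TZVP//B3LYP-D3(BJ)/def2-SVP in the gas phase. The treatment of the low modes comes next, with a barrier of 29.8 kcal/mol in free energy (low modes after Grimme, 1 atm) above the reactant at its lowest located minimum at ωB97M-V/def2-TZVP//B3LYP-D3(BJ)/def2-SVP in the gas phase. Changing the standard state gives a barrier of 30.0 kcal/mol in free energy (harmonic, 1 M) above the reactant at its lowest located minimum at ωB97M-V/def2-TZVP//B3LYP-D3(BJ)/def2-SVP in the gas phase, and, for the low-mode treatment, a barrier of 29.8 kcal/mol in free energy (low modes after Grimme, 1 M) above the reactant at its lowest located minimum at ωB97M-V/def2-TZVP//B3LYP-D3(BJ)/def2-SVP in the gas phase.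

The same terms can also be stated as shifts against the bare electronic energy. Going from electronic energy to electronic energy with zero-point energy at B3LYP-D3(BJ)/def2-SVP in the gas phase lowers the barrier, counted from the reactant at its lowest located minimum, by 1.7 kcal/mol. Going from electronic energy to enthalpy at B3LYP-D3(BJ)/def2-SVP in the gas phase lowers the barrier, counted from the reactant at its lowest located minimum, by 1.7 kcal/mol. Going from electronic energy to free energy (harmonic, 1 atm) at B3LYP-D3(BJ)/def2-SVP in the gas phase lowers the barrier, counted from the reactant at its lowest located minimum, by 1.3 kcal/mol. Going from electronic energy to free energy (low modes after Grimme, 1 atm) at B3LYP-D3(BJ)/def2-SVP in the gas phase lowers the barrier, counted from the reactant at its lowest located minimum, by 1.5 kcal/mol.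

What do other levels give for the same saddle point? On the geometries optimised at B3LYP-D3(BJ)/def2-SVP, the saddle point's and those of the minima on both sides, the barrier in electronic energy above the reactant at its lowest located minimum in the gas phase comes to 27.1 kcal/mol at B3LYP-D3(BJ)/def2-SVP, 25.9 kcal/mol at B3LYP-D3(BJ)/def2-TZVP, 31.7 kcal/mol at M06-2X/6-31G(d) and 31.3 kcal/mol at ωB97M-V/def2-TZVP. How far does each move it? Going from B3LYP-D3(BJ)/def2-SVP to B3LYP-D3(BJ)/def2-TZVP//B3LYP-D3(BJ)/def2-SVP, in electronic energy in the gas phase, lowers the barrier, counted from the reactant at its lowest located minimum, by 1.2 kcal/mol. Going from B3LYP-D3(BJ)/def2-SVP to M06-2X/6-31G(d)//B3LYP-D3(BJ)/def2-SVP, in electronic energy in the gas phase, raises the barrier, counted from the reactant at its lowest located minimum, by 4.6 kcal/mol.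

Where does the step lead? The step shows a -7.5 kcal/mol reaction energy in electronic energy between the minima at the two ends of the path at B3LYP-D3(BJ)/def2-SVP in the gas phase. The step shows a -1.8 kcal/mol reaction energy in electronic energy between the minima at the two ends of the path at ωB97M-V/def2-TZVP//B3LYP-D3(BJ)/def2-SVP in the gas phase.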